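`F/[CH:5]=[CH:2]/[CH:4]=[CH2:3].CC(=O)OC[CH:1]=[O:7]>>CC(=O)OC[C@H:1]1[C@H:5](F)[CH:2]=[CH:4][CH2:3][O:7]1`

`F/[CH:5]=[CH:2]/[CH:4]=[CH2:3].N#Cc1cccc([CH:1]=[O:7])c1>>N#Cc1cccc([C@H:1]2[C@H:5](F)[CH:2]=[CH:4][CH2:3][O:7]2)c1`

The two reactions shown share their class: either one, taken from left to right as drawn, is a hetero-Diels-Alder reaction of a diene with a heterodienophile.

One change separates the two drawings: C1 carries an acetoxymethyl group in the acetoxymethyl member and a 3-cyanophenyl group in the 3-cyanophenyl member. The left-hand side of each reaction holds two separate molecules, a diene and an aldehyde. The diene chain runs C5, C2, C4, C3, with fluorine on C5 and a methylene end at C3. In the aldehyde, C1 is double-bonded to O7. The right-hand side of each reaction is one molecule, with a six-membered ring running C1, C5, C2, C4, C3, O7 and back to C1. Two bonds stand on the right that are absent on the left: C5-C1 and C3-O7. No connection between two atoms is gone. C5-C2 drops to a single bond. C4-C3 drops to a single bond. C1-O7 drops to a single bond. C2-C4 rises to a double bond. C1 is thus an atom whose bonds change, and the varied group stands directly on it on both sides; on the right, C1 is a ring atom bonded to O7 and C5, and the group lies outside the ring. In the acetoxymethyl member, a methylene carbon is bonded to C1, and the ester group hangs from that methylene. In the 3-cyanophenyl member, a benzene ring carbon is bonded to C1, and the cyano group sits on the ring two ring bonds away from that carbon.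

The four numbers rest on the structures optimised at B3LYP-D3(BJ)/def2-SVP; two reaction energies within 1.0 kcal/mol of each other are too close to call; otherwise the more negative one is named as the lower; both reaction energies are defined alike: the difference between the separate, relaxed molecules of the two sides, with the left-hand side subtracted; what is compared throughout is the electronic reaction energy in the gas phase.

At B3LYP-D3(BJ)/def2-SVP, -28.5 kcal/mol is computed as the reaction energy of the acetoxymethyl member, -23.9 kcal/mol as that of the 3-cyanophenyl member; the two differ by 4.6 kcal/mol, with the acetoxymethyl member the lower.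

At ωB97M-V/def2-TZVP the reaction energy of the acetoxymethyl member is -28.9 kcal/mol and that of the 3-cyanophenyl member -26.0 kcal/mol; the difference comes to 2.9 kcal/mol, and the lower value belongs to the acetoxymethyl member.

Run the 3-cyanophenyl member's reaction forwards and the acetoxymethyl member's backwards, on paper: the energy of that exchange is the 3-cyanophenyl member's reaction energy less the acetoxymethyl member's.

The shifts from B3LYP-D3(BJ)/def2-SVP to ωB97M-V/def2-TZVP are -0.4 kcal/mol (the acetoxymethyl member) and -2.1 kcal/mol (the 3-cyanophenyl member): the difference goes from +4.6 kcal/mol to +2.9 kcal/mol, a change of 1.7 kcal/mol.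

From 1,358 reactions of this class 1,499 pairs were formed and counted: one reaction energy shifts by 1.3 kcal/mol and a pair's difference by 0.5 kcal/mol (median sizes); in eight pairs out of ten the difference changes by 1.3 kcal/mol at most; 1,075 pairs can be ranked at B3LYP-D3(BJ)/def2-SVP, and at ωB97M-V/def2-TZVP the ranking is unchanged in 960, reversed in 2 and lost, as too close, in 113; this pair was itself counted for the class.

Given a further pair from this class, the difference at B3LYP-D3(BJ)/def2-SVP serves as the estimate at ωB97M-V/def2-TZVP, to within 1.3 kcal/mol eight times out of ten; of the 1,075 ranked pairs the ranking survives in 960; a difference changes by 0.5 kcal/mol in the median, a reaction energy on its own shifts by 1.3 kcal/mol: at least twice as much; the accuracy of either level is not what these counts test.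

This pair's own difference changes by 1.7 kcal/mol between the two settings, outside the rule's 1.3 kcal/mol; the ranking is the same both times: the acetoxymethyl member lies lower at B3LYP-D3(BJ)/def2-SVP and at ωB97M-V/def2-TZVP.

How often such an estimate holds was counted on some computed cases of the class; for further cases it may hold less often.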